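The bonds to be made and broken are read from the labels in `FC(F)(F)[C:1]([C@H:6](c1ccccc1)[CH2:4][CH:3]=[CH2:8])=[CH2:2]>>FC(F)(F)/[C:1](=[CH:6]\c1ccccc1)[CH2:2][CH2:8][CH:3]=[CH2:4]`. As drawn, from left to right, this step is a Cope rearrangement. C8-C2 has to be made and C4-C6 has to be broken. The starting molecule is an open chain, and its phenyl group is its one ring. The six reacting carbons run along that chain in the order C2, C1, C6, C4, C3, C8. C1-C2 is one alkene and C8-C3 is the other, and C6 and C4 form the two-carbon link between them. C2 and C8 are the two methylene ends. C1 bears the trifluoromethyl group. C6 bears the phenyl group and one hydrogen, and it is the one stereocentre as drawn. C4 is a methylene carbon and C3 bears one hydrogen. At the saddle point the six reacting atoms form a ring with a chair shape. C1-C2 drops to a single bond and C8-C3 drops to a single bond. C6-C1 rises to a double bond and C3-C4 rises to a double bond. The product is again an open chain. C6 is no longer a stereocentre: it now bears the phenyl group and one hydrogen on the new alkene, and the phenyl and trifluoromethyl groups are drawn on the same side of that alkene. The new C8-C2 bond joins two methylene carbons, and C3 and C4 now make a vinyl group at the end of the chain.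

Both barriers are electronic energies in the gas phase, counted from the reactant at its lowest located minimum, on geometries from B3LYP-D3(BJ)/def2-SVP. From B3LYP/def2-SVP to B3LYP-D3(BJ)/def2-SVP this step's barrier goes from 31.1 kcal/mol to 28.7 kcal/mol: by -2.4 kcal/mol. Eight of ten of the 506 steps of its class computed alike show a move between -5.0 kcal/mol and -1.6 kcal/mol, with a median of -2.6 kcal/mol: this step lies inside that span. Add the class's median to a barrier at B3LYP/def2-SVP: in eight of ten or more of these steps the sum lay within 2.4 kcal/mol of the barrier at B3LYP-D3(BJ)/def2-SVP; on a next step of the class allow for as much. Tried on this step: 28.5 kcal/mol expected, 28.7 kcal/mol found at B3LYP-D3(BJ)/def2-SVP: off by 0.2 kcal/mol, inside the allowance.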